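`[H]/N=[C:7](\N)[CH:9](/[C:6](C)=[N:8]/[H])[NH2:1]`

Two bonds have to be made, C6-C7 and N8-H1, and two have to be given up: C9-C7 breaks and N1-H1 breaks. The whole step reads `[H]/N=[C:7](\N)[CH:9](/[C:6](C)=[N:8]/[H])[NH2:1]>>[H]/N=[C:7](\N)[C:6](C)([NH2:8])/[CH:9]=[N:1]/[H]`. In the reactant `[H]/N=[C:7](\N)[CH:9](/[C:6](C)=[N:8]/[H])[NH2:1]` the carbon C9 carries three groups besides its hydrogen: the amino nitrogen N1, the amidine carbon C7, and the imine carbon C6, which bears a methyl group and is doubly bonded to N8. The amidine group leaves C9 and arrives at the neighbouring carbon C6, while H1 passes from N1 to N8. As drawn, C9-N1 rises to a double bond and C6-N8 drops to a single bond. The product `[H]/N=[C:7](\N)[C:6](C)([NH2:8])/[CH:9]=[N:1]/[H]` therefore has the amino group and the imine group in exchanged roles: N8 is now an amine nitrogen on a carbon with four non-hydrogen neighbours, and N1 is the imine nitrogen of a terminal carbon C9 that keeps its hydrogen.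

At the saddle point the reacting atoms form a ring of six atoms. The saddle point and the minima on both sides of it were optimised at B3LYP-D3(BJ)/def2-SVP in the gas phase; every other level enters as a single point on those structures. How high is the climb for a carbon group and a hydrogen that change places in the same step? By how much does that number differ among the levels applied to this one saddle point? What part of it belongs to the dispersion term?

A convention comes before any energy: barriers are counted from the minimum at the reactant end of the path; unless something else is named they are given in electronic energy, in the gas phase, at B3LYP-D3(BJ)/def2-SVP.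

The dispersion term is taken up at the outset: at B3LYP-D3(BJ)/def2-SVP, in electronic energy, the D3(BJ) dispersion term moves the barrier, counted from the minimum at the reactant end of the path, by 0.2 kcal/mol, which counts as about the same. The next level in turn changes both the density functional and the basis set: going from B3LYP-D3(BJ)/def2-SVP to M06-2X/def2-TZVP//B3LYP-D3(BJ)/def2-SVP, in electronic energy in the gas phase, raises the barrier, counted from the minimum at the reactant end of the path, by 2.5 kcal/mol. For the remaining level, going from B3LYP-D3(BJ)/def2-SVP to ωB97M-V/def2-TZVP//B3LYP-D3(BJ)/def2-SVP, in electronic energy in the gas phase, raises the barrier, counted from the minimum at the reactant end of the path, by 3.4 kcal/mol.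

The barriers themselves come next, in the same order of levels. In the calculation, the barrier in electronic energy above the minimum at the reactant end of the path in the gas phase, always with the saddle point and the minima on both sides as optimised at B3LYP-D3(BJ)/def2-SVP, comes to 53.6 kcal/mol at B3LYP-D3(BJ)/def2-SVP, 53.8 kcal/mol at B3LYP/def2-SVP, 56.0 kcal/mol at M06-2X/def2-TZVP and 56.9 kcal/mol at ωB97M-V/def2-TZVP.

What remains is the energy balance between the two minima. The geometry's own level yields a 4.5 kcal/mol reaction energy in electronic energy between the minima at the two ends of the path at B3LYP-D3(BJ)/def2-SVP in the gas phase. With the dispersion term left out, the result is a 4.9 kcal/mol reaction energy in electronic energy between the minima at the two ends of the path at B3LYP/def2-SVP//B3LYP-D3(BJ)/def2-SVP in the gas phase. The third level returns a 4.7 kcal/mol reaction energy in electronic energy between the minima at the two ends of the path at M06-2X/def2-TZVP//B3LYP-D3(BJ)/def2-SVP in the gas phase. The fourth level has a 4.5 kcal/mol reaction energy in electronic energy between the minima at the two ends of the path at ωB97M-V/def2-TZVP//B3LYP-D3(BJ)/def2-SVP in the gas phase.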